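Let us put the step on the board: `CN(C)C(=O)[C:8](=[CH2:2])[CH2:3][O:6][C:4](N(C)C)=[S:9]>>CN(C)C(=O)[C:8]([CH2:2][S:9][C:4](N(C)C)=[O:6])=[CH2:3]`. On the left, C8 carries the dimethylamide group and has the methylene end C2 on one side and the methylene C3 on the other. C3 is joined to O6, and O6 to C4. C4 holds S9 by a double bond and carries a dimethylamino group as well. Reading along the chain from S9, we pass C4, O6, C3 and C8 and arrive at C2. On the right we see that S9-C2 is a new bond and that O6-C3 is lost. C4-O6 rises to a double bond, as does C3-C8, while S9-C4 and C8-C2 each drop to a single bond.

As drawn, from left to right, this step is a concerted [3,3] rearrangement of an O-allylic thiono compound to the S-allylic thiolo compound.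

What would we expect from the structures alone? The forecaster reasoned that a carbon-oxygen double bond would be far stronger than a carbon-sulfur double bond. The forecaster judged that a carbon-sulfur single bond would be only modestly weaker than a carbon-oxygen single bond. Trading thiocarbonyl for carbonyl should then release a good deal of energy. The forecaster expected the dimethylamino group on C4 to stabilise the product's carbonyl even more than the reactant's thiocarbonyl, a premise that is probably mistaken, as an amino group donates more strongly into a thiocarbonyl than into a carbonyl. The forecaster pictured sulfur as a large and soft nucleophile that would bond at long range. It reasoned that the dimethylamino group would make stretching the carbon-oxygen bond cheap. The step should be reachable thermally without great difficulty.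

Now to the calculation. From here on, energies are given in electronic energy at ωB97M-V/def2-TZVP//B3LYP-D3(BJ)/def2-SVP in the gas phase, unless something else is named, and a barrier is counted from the reactant at its lowest located minimum. The saddle point has the reacting atoms in a ring of six atoms, in a chair. How high does it stand? We arrive at a barrier in electronic energy above the reactant at its lowest located minimum at ωB97M-V/def2-TZVP//B3LYP-D3(BJ)/def2-SVP in the gas phase that comes to 33.8 kcal/mol. The blind forecast of 24.0 kcal/mol for the barrier in electronic energy above the reactant at its lowest located minimum at ωB97M-V/def2-TZVP//B3LYP-D3(BJ)/def2-SVP in the gas phase came out 9.8 kcal/mol too low.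

From where else can we count? The reactant end of the path is a starting point of its own, and there we have a barrier in electronic energy above the minimum at the reactant end of the path at ωB97M-V/def2-TZVP//B3LYP-D3(BJ)/def2-SVP in the gas phase that comes to 20.5 kcal/mol.

Let us keep the geometries and change the level. On the geometries optimised at B3LYP-D3(BJ)/def2-SVP, the saddle point's and those of the minima on both sides, the barrier in electronic energy above the reactant at its lowest located minimum in the gas phase comes to 28.9 kcal/mol at B3LYP-D3(BJ)/def2-SVP, 26.9 kcal/mol at B3LYP/6-31G(d), 34.1 kcal/mol at M06-2X/6-311+G(d,p), 33.7 kcal/mol at ωB97X-D/def2-TZVP and 33.8 kcal/mol at ωB97M-V/def2-TZVP. We take the level of the geometries themselves as our reference. Going from B3LYP-D3(BJ)/def2-SVP to B3LYP/6-31G(d)//B3LYP-D3(BJ)/def2-SVP, in electronic energy in the gas phase, lowers the barrier, counted from the reactant at its lowest located minimum, by 2.0 kcal/mol. In the other direction, going from B3LYP-D3(BJ)/def2-SVP to M06-2X/6-311+G(d,p)//B3LYP-D3(BJ)/def2-SVP, in electronic energy in the gas phase, raises the barrier, counted from the reactant at its lowest located minimum, by 5.2 kcal/mol. Likewise, going from B3LYP-D3(BJ)/def2-SVP to ωB97X-D/def2-TZVP//B3LYP-D3(BJ)/def2-SVP, in electronic energy in the gas phase, raises the barrier, counted from the reactant at its lowest located minimum, by 4.8 kcal/mol.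

Where does the step lead? The path ends with a -19.4 kcal/mol reaction energy in electronic energy between the minima at the two ends of the path at ωB97M-V/def2-TZVP//B3LYP-D3(BJ)/def2-SVP in the gas phase. We also note a -18.5 kcal/mol reaction energy in electronic energy between the minima at the two ends of the path at B3LYP-D3(BJ)/def2-SVP in the gas phase. We finish with a -11.7 kcal/mol reaction energy in electronic energy between the separate, relaxed molecules of the two sides at ωB97M-V/def2-TZVP//B3LYP-D3(BJ)/def2-SVP in the gas phase. The blind forecast of -16.0 kcal/mol for the reaction energy in electronic energy between the separate, relaxed molecules of the two sides at ωB97M-V/def2-TZVP//B3LYP-D3(BJ)/def2-SVP in the gas phase came out 4.3 kcal/mol too low.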